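`C[C:2]#[N+:9][CH2-:5].Fc1ccc([C:6]#[CH:8])cc1>>C[C:2]1=[N:9][CH2:5][CH:8]=[C:6]1c1ccc(F)cc1`

`C[C:2]#[N+:9][CH2-:5].CC[C:6]#[CH:8]>>CC[C:6]1=[CH:8][CH2:5][N:9]=[C:2]1C`

One class holds both reactions shown: taken from left to right as drawn, either one is a 1,3-dipolar cycloaddition of a nitrile ylide to an alkyne.

Both reactions start from the same nitrile ylide: a carbon C2 with a methyl on it, joined through N9 to the methylene end C5, with a plus charge drawn on N9 and a minus charge on C5. In each, its partner is a terminal alkyne, C6 triple-bonded to C8, with a hydrogen on C8. So the left-hand side holds two molecules. The right-hand side holds one, a five-membered ring with one nitrogen in it and no formal charges. Two bonds are new: C2-C6 and C5-C8. Nothing is cut outright. The C6-C8 triple bond is a double bond on the right, and so is the carbon-nitrogen triple bond at C2. One group is swapped, the one on C6. The 4-fluorophenyl member carries a benzene ring there, with fluorine opposite the point of attachment; the ethyl member carries a two-carbon chain. On both sides of each reaction that group sits directly on C6, an atom whose bonds change; on the right-hand side, C6 is the ring carbon between C2 and C8.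

For both members the reaction energy is taken between the separate, relaxed molecules of the two sides, right-hand side less left-hand side; the four numbers rest on the structures optimised at B3LYP-D3(BJ)/def2-SVP, on which the harmonic frequencies are computed at the same level; reaction energies are ranked with their signs, the more negative being the lower, and not ranked at 1.0 kcal/mol or less apart; the level B3LYP-D3(BJ)/def2-SVP and the gas phase are common to the four reaction energies; free energy is meant at 298.15 K, with each molecule as an ideal gas at 1 atm; two molecules end as one in both reactions: translation and rotation are given up for vibration, a loss of entropy that the free energy counts and the electronic energy does not.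

For the reaction energy in electronic energy the calculation returns -92.0 kcal/mol for the 4-fluorophenyl member and -93.1 kcal/mol for the ethyl member; the difference comes to 1.1 kcal/mol, and the lower value belongs to the ethyl member.

In free energy, -72.9 kcal/mol is computed as the reaction energy of the 4-fluorophenyl member, -73.9 kcal/mol as that of the ethyl member, 1.0 kcal/mol from each other: no lower member is named.

Run the ethyl member's reaction forwards and the 4-fluorophenyl member's backwards, on paper: the energy of that exchange is the ethyl member's reaction energy less the 4-fluorophenyl member's.

As the kind of energy changes, the 4-fluorophenyl member's reaction energy shifts by +19.1 kcal/mol, the ethyl member's by +19.2 kcal/mol; with its sign, the difference is -1.1 kcal/mol before and -1.0 kcal/mol after the change, 0.1 kcal/mol apart.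

For this class the count runs over 330 pairs, which draw on 305 reactions: a pair's difference changes by a median of 0.4 kcal/mol, against 19.2 kcal/mol for a reaction energy alone, both as sizes; in eight pairs out of ten the change is 0.8 kcal/mol or less; a lower member can be named in electronic energy in 193 pairs: in free energy the same member is lower in 169, the other in none, and the call is too close in 24; this pair is one of the pairs counted for the class.

If a pair is a new one of this class, the difference in free energy can be put equal to the one in electronic energy, a rule that is off by 0.8 kcal/mol or less eight times out of ten; in 169 of the 193 ranked pairs the lower member stays the same; one reaction energy alone shifts by 19.2 kcal/mol in the median, at least double the 0.4 kcal/mol of a difference; what is measured is the change of the kind of energy, not the error of the harmonic treatment.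

Carried over unchanged, this pair's difference would be off by 0.1 kcal/mol, within the 0.8 kcal/mol allowed; and a ranking is possible in electronic energy (the ethyl member lower) but not in free energy.

How often such an estimate holds was counted on some computed cases of the class; for further cases it may hold less often.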